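`C[C@:10](C1CC1)([C:3](=[O:1])[O-:2])[N+:8](=[O:4])[O-:6]`

Right, I start with the drawing. C10 is a quaternary carbon. It holds four different groups: a methyl group, a cyclopropyl group, a carboxylate and a nitro group. The cyclopropyl group is a ring of three carbons. The carboxylate is C3 with O1 and O2, and O2 bears the negative formal charge. The nitro group is N8 with O4 and O6. N8 bears a positive formal charge and O6 a negative one. C3 and N8 both sit directly on C10. Now I write the reaction out: `C[C@:10](C1CC1)([C:3](=[O:1])[O-:2])[N+:8](=[O:4])[O-:6]>>C/[C:10](C1CC1)=[N+:8](\[O-:4])[O-:6].[C:3](=[O:1])=[O:2]`. As drawn, from left to right, this step is a loss of carbon dioxide from a nitroacetate anion.

I compare the two sides. C3-C10 breaks. It is the one bond that breaks as drawn. O2-C3 rises to a double bond. On the right C3 holds double bonds to both O1 and O2. C10-N8 rises to a double bond. N8-O4 drops to a single bond. On the right O4 and O6 both bear a negative formal charge, N8 stays positive, and C10 keeps its methyl group and its cyclopropyl group. The net charge of the left side, one negative, sits on the fragment with N8 on the right. Carbon dioxide is neutral.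

That settles the drawing. I fix my terms now. By bond order is meant the Wiberg bond order in the IAO basis, by charge the IAO charge. Unless something else is named, an energy here is an electronic energy at B3LYP-D3(BJ)/ma-def2-SVP (with p functions on hydrogen) in a conductor-like polarizable continuum model of water and a barrier is counted from the minimum at the reactant end of the path; the geometries were optimised in that medium too.

I follow the path from the reactant end. The bond to watch is C3-C10. Once 3% of the stretch of the path in which the bonds change lies behind, the electronic energy at B3LYP-D3(BJ)/ma-def2-SVP (with p functions on hydrogen) in a conductor-like polarizable continuum model of water has come to 3.0 kcal/mol above the minimum at the reactant end of the path; C3-C10 measures 1.65 Å (bond order 0.80).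

Where along the stretch does C3-C10 reach the midpoint of its change? C3-C10 is half changed at 49% of the stretch of the path in which the bonds change. Where does the transition state lie? The transition state lies at 69% of that stretch. How high is that saddle point? The calculation gives a 14.4 kcal/mol barrier in electronic energy above the minimum at the reactant end of the path at B3LYP-D3(BJ)/ma-def2-SVP (with p functions on hydrogen) in a conductor-like polarizable continuum model of water. Beside it I set a 19.5 kcal/mol barrier in electronic energy above the minimum at the reactant end of the path at ωB97M-V/def2-TZVP//B3LYP-D3(BJ)/ma-def2-SVP (with p functions on hydrogen) in a conductor-like polarizable continuum model of water. Early or late? Judged by how far the bond change has come at the transition state, 75% (under 40% early, over 60% late), the transition state is late; the per cent of the stretch says where it lies on the way, which is another measure. The path has a single stage.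

I look at C3-C10 once more. Once 96% of the stretch of the path in which the bonds change lies behind, the electronic energy at B3LYP-D3(BJ)/ma-def2-SVP (with p functions on hydrogen) in a conductor-like polarizable continuum model of water has come to 12.3 kcal/mol above the minimum at the reactant end of the path; C3-C10 measures 2.59 Å (bond order 0.06). At 96% of that stretch the path is not yet at its end: the energy there lies 3.6 kcal/mol above the minimum at the product end of the path. The step carries an 8.7 kcal/mol reaction energy in electronic energy between the minima at the two ends of the path at B3LYP-D3(BJ)/ma-def2-SVP (with p functions on hydrogen) in a conductor-like polarizable continuum model of water.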